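Seeing the two structures, the forecaster thought of a cycloaddition in which a three-atom unit adds across one double bond of the other molecule. As drawn, partner A is `[CH2:8]=[NH+:3][CH2-:1]`, which bears C1, N3 and C8, and partner B is `C=[C:9]=[CH2:5]`, which bears C5 and C9. The drawing of `[CH2:8]=[NH+:3][CH2-:1]` puts a positive formal charge on N3 and a negative one on C1. In `C=[C:9]=[CH2:5]` the carbon C9 is the middle atom of two cumulated double bonds and C5 is a methylene end.

What has to happen can be read from the product `C=[C:9]1[CH2:5][CH2:8][NH:3][CH2:1]1`. C1-C9 forms and C8-C5 forms, and the result is a five-membered ring of four carbons and one nitrogen. The double bond of partner B that stays out of the ring ends up as a methylene group hanging on C9.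

How high should the barrier be? The forecaster reasoned that partner A would have a high-lying filled orbital. It reasoned that partner B would offer an empty orbital within reach, so that the gap between them should be small and the barrier low. The forecaster also expected the step to release much energy, since a charge-separated species would turn into a neutral saturated ring.

Which of the two new bonds should be shorter at the saddle point? The forecaster argued that partner A would be symmetric, so that any difference should come from partner B. It expected C9 to carry the larger share of the accepting orbital and to be the more electrophilic carbon. The C1-C9 contact should therefore be the shorter one, and C8-C5 was expected to be the longer.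

Where along the path should the saddle point stand? The forecaster reasoned that a low barrier and a large release of energy should go with an early transition state, in which both contacts would still be long.

Now to the computed geometry, where the reacting atoms form a ring of five atoms at the transition state. The optimised saddle point has C1-C9 measuring 2.45 Å at the transition state. On this contact, the forecast of 2.15 Å for C1-C9 came out 0.30 Å too short. The other contact appears as C8-C5 measuring 2.61 Å. The forecast of 2.35 Å for C8-C5 came out 0.26 Å too short. Set side by side, C8-C5 at the transition state, 2.61 Å, is longer than C1-C9, 2.45 Å.

How much bonding do these distances carry? A word on the measures: the charges are IAO charges and the bond orders are of Wiberg's kind, in the IAO basis, at B3LYP-D3(BJ)/def2-SVP. By that measure, the bond order of C1-C9 at the transition state, 0.22, and that of C8-C5, 0.22, are about the same. Within partner A the calculation finds a C1-N3 bond order of 1.35 at the transition state and a C8-N3 bond order of 1.36, and within partner B a C5-C9 bond order of 1.73. In terms of progress, on average the two forming bonds stand at 21% of their change in bond order. As to the place of the saddle point on the path, the blind forecast that the transition state would be early holds: the transition state is early.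

What of the orbitals and the flow of charge? For the frontier orbitals, the gap from the HOMO of partner A to the LUMO of partner B at B3LYP-D3(BJ)/def2-SVP, 4.6 eV, is smaller than the gap from the HOMO of partner B to the LUMO of partner A at B3LYP-D3(BJ)/def2-SVP, 7.5 eV. At the saddle point partner A has given up 0.14 e of charge at the transition state.

What remains is the energy. The convention comes before any value: what follows is electronic energy at ωB97M-V/def2-TZVP on geometries from B3LYP-D3(BJ)/def2-SVP in the gas phase wherever nothing else is named, with each barrier counted from the complex of the two partners. Between its two ends the path has a reaction energy of -80.9 kcal/mol in electronic energy between the minima at the two ends of the path at ωB97M-V/def2-TZVP//B3LYP-D3(BJ)/def2-SVP in the gas phase. Split into parts, the 4.4 kcal/mol of electronic energy to distort partner A, the 6.4 kcal/mol of electronic energy to distort partner B and the electronic interaction energy of -10.3 kcal/mol between them add up to the barrier of 0.5 kcal/mol in electronic energy above the separated molecules at B3LYP-D3(BJ)/def2-SVP in the gas phase. The climb itself comes out as a barrier of 4.9 kcal/mol in electronic energy above the complex of the two partners at ωB97M-V/def2-TZVP//B3LYP-D3(BJ)/def2-SVP in the gas phase. For this quantity, the blind forecast of 9.0 kcal/mol for the barrier in electronic energy above the complex of the two partners at ωB97M-V/def2-TZVP//B3LYP-D3(BJ)/def2-SVP in the gas phase came out 4.1 kcal/mol too high.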